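What can I read off this reaction from its structures alone, and what margin do I keep on its barrier for a further reaction of the same class?

Start with the groups at the reacting atoms in `CC(=O)[C:3]#[N+:4][S-:9].CC(C)(C)[C:1]#[CH:5]>>CC(=O)[c:3]1[n:4][s:9][cH:5][c:1]1C(C)(C)C`: on the left, an acetyl group sits on C3, a tert-butyl group sits on C1, and C5 carries a hydrogen.

As drawn, from left to right, this step is a 1,3-dipolar cycloaddition of a nitrile sulfide to an alkyne.

Take the molecule `CC(=O)[C:3]#[N+:4][S-:9]` on its own. Its chain runs from the carbonyl carbon of the acetyl group to C3, on to N4, and on to S9. C3 and N4 share a triple bond, N4 bears a formal positive charge, and S9 bears a formal negative charge and has no further substituent. C3 and S9 are the two ends of this chain, and these are the atoms that take up new bonds.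

The other molecule, `CC(C)(C)[C:1]#[CH:5]`, is a terminal alkyne. C1 and C5 share a triple bond. C1 is joined to the quaternary carbon of the tert-butyl group, with its three methyl groups, and C5 has its hydrogen as its one substituent.

Two bonds form, in the same step. C3-C1 forms between the carbon bearing the acetyl group and the carbon bearing the tert-butyl group. S9-C5 forms between the sulfur and the carbon bearing the hydrogen. C3-N4 and C1-C5, each drawn as a triple bond on the left, are drawn as ring bonds on the right.

The product `CC(=O)[c:3]1[n:4][s:9][cH:5][c:1]1C(C)(C)C` holds a new five-membered ring of three carbons, one nitrogen and one sulfur. In that ring the acetyl group stands on C3, the tert-butyl group on the neighbouring C1, and the hydrogen on C5, which is now bonded to sulfur.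

In this class two molecules meet at the saddle point; level, geometries and harmonic frequencies: B3LYP-D3(BJ)/def2-SVP; ideal gases, 298.15 K, 1 atm each; barriers count from the separated molecules. Added here are the changes in zero-point energy and thermal enthalpy and the entropy term, which is minus the temperature times the change in entropy. 7.7 kcal/mol in electronic energy, 20.7 kcal/mol in free energy: a correction of +13.0 kcal/mol. By itself the entropy term is +12.6 kcal/mol: two molecules that moved freely are one unit at the saddle point, and that motion is now vibration. Over 337 counted reactions of the class: a median of +12.0 kcal/mol, +10.6 kcal/mol to +13.8 kcal/mol for four in five; here it lies inside that range. Among these reactions a correction of +12.0 kcal/mol brought the electronic barrier to the one in free energy, within a margin of 1.8 kcal/mol, in at least four cases in five. Here: 7.7 kcal/mol plus 12.0 kcal/mol makes 19.7 kcal/mol, against 20.7 kcal/mol computed: 1.0 kcal/mol apart, inside the margin.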